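`COCC[S:7]C.C/C=C/[CH2:2][Br:8]`

We have two bonds to think about on this board, where S7-C2 forms and C2-Br8 breaks: `COCC[S:7]C.C/C=C/[CH2:2][Br:8]>>C/C=C/[CH2:2][S@@+:7](C)CCOC.[Br-:8]`. The step drawn here, read from left to right, is a bimolecular alkylation of a sulfide by an alkyl halide to a sulfonium salt. Two species stand on each side of the arrow, and we read the left side slowly. S7 sits in a neutral sulfide, with a methyl group on one side and on the other a two-carbon chain that ends in a methoxy group. C2 is a methylene carbon that holds Br8, and its other neighbour is a carbon of a trans double bond, with a methyl group at the far end of that double bond. On the right side, S7 carries three carbon groups and a positive formal charge, and Br8 stands alone as a bromide anion. The double bond is drawn in the same place on both sides. C2 is the atom that S7-C2 and C2-Br8 share, and it trades Br8 for S7.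

We fix our terms now, ahead of the walk. The level is B3LYP-D3(BJ)/ma-def2-SVP (with p functions on hydrogen) in a conductor-like polarizable continuum model of acetonitrile and the energies are given in electronic energy, unless something else is named; a barrier is counted from the complex of the two partners; the geometries were optimised in that medium too. By bond order is meant the Wiberg bond order in the IAO basis, by charge the IAO charge.

We watch S7, C2 and Br8 along the path, and at 4% of the stretch of the path in which the bonds change the electronic energy at B3LYP-D3(BJ)/ma-def2-SVP (with p functions on hydrogen) in a conductor-like polarizable continuum model of acetonitrile is 2.3 kcal/mol above the complex of the two partners, with S7-C2 at 3.19 Å (bond order 0.03), C2-Br8 at 2.16 Å (0.80). Where does the transition state lie? The transition state lies at 43% of the stretch of the path in which the bonds change. And how far have the bond changes come there? Judged by how far the bond changes have come at the transition state, 42% on average (under 40% early, over 60% late), the transition state is central; the per cent of the stretch says where it lies on the way, which is another measure. How high does the transition state stand? The calculation puts it at a barrier of 7.1 kcal/mol in electronic energy above the complex of the two partners at B3LYP-D3(BJ)/ma-def2-SVP (with p functions on hydrogen) in a conductor-like polarizable continuum model of acetonitrile, and beside it stands a barrier of 15.1 kcal/mol in electronic energy above the complex of the two partners at ωB97M-V/def2-TZVP//B3LYP-D3(BJ)/ma-def2-SVP (with p functions on hydrogen) in a conductor-like polarizable continuum model of acetonitrile.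

Do S7-C2 and C2-Br8 change together or one after the other? Along the path C2-Br8 changes before S7-C2. Which of the two has come further at the transition state? At the transition state, S7-C2 is less advanced than C2-Br8. Where does each bond reach its halfway mark? C2-Br8 is half changed at 35% of the stretch of the path in which the bonds change, and S7-C2 is half changed at 66% of that stretch. Along the path the bonds change in one stage.

Next we return to S7 and Br8, and at 98% of the stretch of the path in which the bonds change the electronic energy at B3LYP-D3(BJ)/ma-def2-SVP (with p functions on hydrogen) in a conductor-like polarizable continuum model of acetonitrile is 3.8 kcal/mol below the complex of the two partners, with S7-C2 at 2.01 Å (bond order 0.82), C2-Br8 at 3.25 Å (0.03). At 98% of that stretch the path is not yet at its end: the energy there lies 7.9 kcal/mol above the minimum at the product end of the path. The calculation arrives at a reaction energy of -11.7 kcal/mol in electronic energy between the minima at the two ends of the path at B3LYP-D3(BJ)/ma-def2-SVP (with p functions on hydrogen) in a conductor-like polarizable continuum model of acetonitrile.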